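Let us draw the substrate and the methanethiolate on the board, with the products on the right: `O=C(NC1CCCCC1)[C@H](c1cccnc1)N(C(=O)[CH2:9][Cl:5])c1ccc(F)cc1.C[S-:7]>>C[S:7][CH2:9]C(=O)N(c1ccc(F)cc1)[C@H](C(=O)NC1CCCCC1)c1cccnc1.[Cl-:5]`.

Looking at these structures, the forecaster thought that S7 should attack C9 from the far side and that Cl5 should leave collinearly. The step drawn here, read from left to right, is a displacement of chloride from a chloroacetamide by a thiolate. We read off the drawing that C9-S7 forms and C9-Cl5 breaks, and that C9 is the methylene carbon between the carbonyl carbon and Cl5.

Now we follow the forecaster's thinking on the height of the barrier. The forecaster expected the adjacent carbonyl to help considerably. It reasoned that the low-lying acceptor orbital of the carbonyl should mix with the antibonding orbital of the breaking carbon-chlorine bond. It also reasoned that the carbonyl dipole should stabilise the nearly planar C9 at the transition state. The forecaster argued that such a displacement should be intrinsically easy. The forecaster then assumed that the anion should begin bound to the secondary amide hydrogen and perhaps to acidic carbon-hydrogen sites. It reasoned that some of this binding should have to be given up or rearranged, and that this should raise the barrier. The forecaster concluded that the barrier should be a compromise between the easy displacement and that stabilised beginning.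

For the bonds, the forecaster reasoned that a localized sulfur anion displacing chloride should release energy. It expected a somewhat early transition state. It guessed that C9-Cl5 should be stretched there and that C9-S7 should remain long beside its length in the product.

We turn to the calculation. Trained on ωB97M-V/def2-TZVPD data, the neural network potential OrbMol v2 supplied geometries and energies; only one starting conformer was followed. Energies are given in electronic energy from OrbMol v2 in the gas phase and a barrier is counted from the complex of the two partners, unless something else is named. By bond order is meant the Wiberg bond order from GFN2-xTB, by charge the GFN2-xTB charge, on the potential's geometries.

How high is the climb? The calculation gives a 1.6 kcal/mol barrier. The blind forecast of 9.0 kcal/mol for the barrier was 7.4 kcal/mol too high.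

And the two partners? The methanethiolate has given up charge at the transition state, and the substrate has taken up charge at the transition state.

For the bond that breaks, we begin with C9-Cl5 measuring 1.86 Å at the reactant end of the path. Next to it stands C9-Cl5 measuring 2.07 Å at the transition state. The forecast of 2.25 Å for C9-Cl5 was 0.18 Å too long. That same picture carries a C9-Cl5 bond order of 0.59. Its sulfur side shows a C9-S7 bond order of 0.27.

For the finished bond, we write down C9-S7 measuring 1.81 Å at the product end of the path. Beside it goes C9-S7 measuring 2.60 Å at the transition state. The forecast of 2.55 Å for C9-S7 was 0.05 Å too short, which counts as a hit.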